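What would somebody make of `C1=[CH:3][C:9]12C[C-:4]=[O+:6]2` on seeing nothing but the drawing? The forecaster thought at once of a carbene carbon, C4, inserting into a ring bond of the same molecule. It reasoned that the neighbouring oxygen O6 would steady this carbon, and that such support should make the climb harder than for a carbene without it. Against that, the forecaster judged the C9-C3 bond of the three-membered ring to be an excellent partner for insertion. It also reasoned that C4 and C9 should already lie close across the four-membered ring, so that this contact would need only a short contraction to something like a long bond. The forecaster pictured C4-C3 as still clearly stretched at the top, since that carbon would have to swing in over a greater distance. The forecaster thought that the product, `C1=[CH:3][C:4]23C[C:9]12[O:6]3`, would give back too few kilocalories for the top to come soon, and it concluded that the transition state should be central. Weighing the support from oxygen against the willing ring bond, it expected a barrier of middling height.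

What do the drawings themselves fix? C4-C9 forms, C4-C3 forms, and C9-C3 breaks. The three carbons make up the ring of reacting atoms, and O6 stands outside it, joined to both C4 and C9.

The sceptic's opening question is where the atoms stand at the saddle point. How close has C4 come to the spiro carbon? The optimised structure has C4-C9 measuring 1.69 Å at the transition state, against C4-C9 measuring 1.58 Å at the product end of the path. The blind forecast of 1.95 Å for C4-C9 at the transition state came out 0.26 Å too long.

And the other new contact? Here the geometry shows C4-C3 measuring 2.35 Å, while the finished bond is C4-C3 measuring 1.54 Å at the product end of the path. For this distance, the blind forecast of 2.20 Å for C4-C3 at the transition state came out 0.15 Å too short, which counts as a hit.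

What of the bond that has to go? The calculation finds C9-C3 measuring 1.46 Å at the reactant end of the path and C9-C3 measuring 1.68 Å at the transition state.

Is this point really the top of the path that joins the two drawn structures, and what moves there? It carries a single imaginary frequency of 462i cm-1. Within that motion, of the stretching of the three forming and breaking bonds in the imaginary mode, C4-C3 makes up 47%, and of the stretching of the three forming and breaking bonds in the imaginary mode, C9-C3 makes up 48%. By contrast, of the stretching of the three forming and breaking bonds in the imaginary mode, C4-C9 makes up 5%. As to the course as a whole, the path runs in one stage.

Lengths alone do not tell how much bonding has changed, so a second measure has to be agreed on: by bond order is meant the Wiberg bond order in the IAO basis, by charge the IAO charge, at B3LYP-D3(BJ)/def2-SVP. On that measure, C4-C9 stands at 48% of its change in bond order at the transition state, and C4-C3 stands at 18% of its change in bond order. For the ring bond, C9-C3 stands at 40% of its change in bond order. The bond to oxygen can be asked about too: the saddle point has C4-O6 with a bond order of 1.02. Between the two new bonds, along the path C4-C3 lags behind C4-C9. What does this come to for the three bonds as a set? On average the three forming and breaking bonds stand at 35% of their change in bond order at the transition state. On the place of the top along the path, the blind forecast that the transition state would be central does not hold: the transition state is early.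

Does charge pile up anywhere on the way? The spiro carbon carries a charge of 0.19 e on C9 at the reactant end of the path and a charge of 0.25 e on C9 at the transition state. The carbene carbon has a charge of -0.02 e on C4 at the reactant end of the path and a charge of -0.01 e on C4 at the transition state.

Only now does the question of energy make sense, and it needs its convention: energies are given in electronic energy at ωB97M-V/def2-TZVP//B3LYP-D3(BJ)/def2-SVP in the gas phase, unless something else is named, and a barrier is counted from the minimum at the reactant end of the path. What lies at the far end? The step closes with a -6.6 kcal/mol reaction energy in electronic energy between the minima at the two ends of the path at ωB97M-V/def2-TZVP//B3LYP-D3(BJ)/def2-SVP in the gas phase. And how high is the top? The computed profile has a barrier in electronic energy above the minimum at the reactant end of the path at ωB97M-V/def2-TZVP//B3LYP-D3(BJ)/def2-SVP in the gas phase that comes to 39.7 kcal/mol. Set against that number, the blind forecast of 22.0 kcal/mol for the barrier in electronic energy above the minimum at the reactant end of the path at ωB97M-V/def2-TZVP//B3LYP-D3(BJ)/def2-SVP in the gas phase came out 17.7 kcal/mol too low.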